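This discussion begins at the reactant end of the path, with the two partners as drawn: `CCC(=O)[N-:9][N+:4](C)=[CH2:2].CC(=O)O[CH:1]=[CH2:6]>>CCC(=O)[N:9]1[N:4](C)[CH2:2][C@H:1](OC(C)=O)[CH2:6]1`. As drawn, from left to right, this step is a 1,3-dipolar cycloaddition of an azomethine imine to an alkene. In `CCC(=O)[N-:9][N+:4](C)=[CH2:2]`, N9 carries a propanoyl group and the formal negative charge. N9 is bonded to N4, which carries a methyl group and the formal positive charge, and N4 is joined by a double bond to the methylene carbon C2. N4 is the middle atom of the dipole. In `CC(=O)O[CH:1]=[CH2:6]`, the double bond joins C1 and C6; C1 carries the acetoxy group through its oxygen, and C6 is a methylene end.

The product, `CCC(=O)[N:9]1[N:4](C)[CH2:2][C@H:1](OC(C)=O)[CH2:6]1`, holds a five-membered ring made of two nitrogens and three carbons, and the acetoxy group stands on one of those carbons. Set against the reactants, that drawing calls for two bonds to form. C2-C1 forms between the methylene carbon of the dipole and the carbon that carries the acetoxy group, and N9-C6 forms between the nitrogen that carries the propanoyl group and the methylene end of the alkene. C2-N4 drops to a single bond, and C1-C6 drops to a single bond. The formal charges of N9 and N4 are absent from the drawn product. Those are the changes the drawings require; the course between the two ends is what stays open.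

The transition state on this path has the exo shape. Along the path the bonds change in one stage. For what comes next, energies are given in electronic energy at B3LYP-D3(BJ)/def2-SVP in the gas phase and a barrier is counted from the complex of the two partners, unless something else is named. Charges are IAO charges and bond orders are Wiberg bond orders in the IAO basis.

Where in the stretch of changing bonds does the transition state lie? 45% of the stretch of the path in which the bonds change lies before the transition state. How high does it stand? The climb comes out as a 17.5 kcal/mol barrier above the complex of the two partners, in electronic energy at B3LYP-D3(BJ)/def2-SVP in the gas phase. Beside that figure stands a 19.1 kcal/mol barrier above the complex of the two partners, in electronic energy at ωB97M-V/def2-TZVP//B3LYP-D3(BJ)/def2-SVP in the gas phase. How far have the two forming bonds come at the transition state? Early or late is judged here by the bond orders: on average the two forming bonds have come 36% of their way at the transition state (early under 40%, late over 60%), which makes it early; the place on the way, in per cent of the stretch, is a second measure.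

For the atom pairs C2 and C1, and N9 and C6, at 50% of the stretch of the path in which the bonds change, the electronic energy at B3LYP-D3(BJ)/def2-SVP in the gas phase is 17.1 kcal/mol above the complex of the two partners, with C2-C1 at 2.06 Å (bond order 0.50), N9-C6 at 2.22 Å (0.37). For C2 and C1, and again for N9 and C6, at 99% of that stretch the energy is -19.0 kcal/mol, with C2-C1 at 1.57 Å (bond order 0.96), N9-C6 at 1.59 Å (0.91). The point at 99% of that stretch is not the path's end: its energy stands 11.3 kcal/mol above the minimum at the product end of the path. The step comes out with a -30.3 kcal/mol reaction energy between the minima at the two ends of the path, in electronic energy at B3LYP-D3(BJ)/def2-SVP in the gas phase.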